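`C[C:2](=[C:9](C)C)/[C:6](O)=[CH:5]/O`

The bonds to make and rework lie among C9, C5, C6 and C2 of this reaction: `C[C:2](=[C:9](C)C)/[C:6](O)=[CH:5]/O>>C[C:2]1=[C:6](O)[CH:5](O)[C:9]1(C)C`. The steps classed with this one are steps that start from one molecule, taken from a public data set and computed anew; they share one pattern of bonds with it: a carbon-carbon bond forms, a carbon-carbon single bond becomes a double bond and two carbon-carbon double bonds become single bonds. Of a structure only the changing bonds, and which of them have an atom in common, decide on membership; 10 non-hydrogen atoms is the largest member's size.

The starting molecule is an open-chain diene with four carbons in a row: C9, C2, C6, C5. C9 carries two methyl groups and is double-bonded to C2. C2 carries one methyl group and is joined by a single bond to C6. C6 carries a hydroxyl group and is double-bonded to C5, which carries a hydroxyl group and one hydrogen. As drawn, the hydroxyl group on C5 stands trans to C2 across C6-C5, so the two hydroxyl groups lie on one side of that double bond. C9 and C5, the two ends of the chain, are the atoms that have to meet. C9-C5 forms. C6-C5 drops to a single bond, C2-C9 drops to a single bond, and C6-C2 rises to a double bond. At the saddle point the reacting atoms form a ring of four atoms. The product is a cyclobutene: in its four-membered ring, C2 with a methyl group and C6 with a hydroxyl group share the double bond, C5 bears a hydroxyl group and a hydrogen, and C9 bears two methyl groups.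

Electronic energies in the gas phase, barriers from the minimum at the reactant end of the path; both levels on geometries from B3LYP-D3(BJ)/def2-SVP. From M06-2X/def2-TZVP to ωB97M-V/def2-TZVP this step's barrier goes from 35.6 kcal/mol to 34.0 kcal/mol: by -1.6 kcal/mol. Over 388 steps of the class, computed alike, that change has a median of -1.5 kcal/mol; its middle eight tenths run from -1.9 kcal/mol to -1.1 kcal/mol: this step lies inside that span. For a next step computed alike expect the barrier at ωB97M-V/def2-TZVP within 0.4 kcal/mol of its barrier at M06-2X/def2-TZVP plus the class's median: it held in eight of ten or more of these steps. Taken as it is, this step's barrier at M06-2X/def2-TZVP misses the one at ωB97M-V/def2-TZVP by 1.6 kcal/mol; with the median added it reads 34.1 kcal/mol and misses by 0.1 kcal/mol: within the allowance. This step is itself among the 388 steps counted.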